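`C[C@H:6]([C:9](CC#N)=[O:3])[Si:8](C)(C)C>>C/[CH:6]=[C:9](\CC#N)[O:3][Si:8](C)(C)C`

`CO[C:9](=[O:3])[C@H:6](C)[Si:8](C)(C)C>>CO/[C:9]([O:3][Si:8](C)(C)C)=[CH:6]\C`

As drawn, from left to right, either reaction is a 1,3-shift of a silyl group from carbon to oxygen.

What stays the same in both: a reacting stretch of three atoms, C6, C9 and O3, and a trimethylsilyl group whose silicon is Si8. In each reactant, C6 is a stereocentre carrying one hydrogen, a methyl group, Si8 and C9, and C9 is a carbonyl carbon double-bonded to O3. In both reactions, Si8-O3 forms and Si8-C6 breaks. C6-C9 rises to a double bond and C9-O3 drops to a single bond.

One group differs, and it sits on C9. That carbon is the middle atom of the stretch, next to both C6 and O3, the two atoms whose bonds to silicon change. The group's own bond to C9 is the same on both sides of each reaction. In the cyanomethyl member, the group is a methylene carrying a cyano group, so the reactant is a ketone. In the methoxy member, it is an oxygen bearing a methyl group, so the reactant is an ester.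

The cyanomethyl member gives a silyl enol ether. The methoxy member gives a silyl ketene acetal, with C9 bearing the methoxy oxygen and O3.

Gaps of 1.0 kcal/mol or less are left uncalled; both media use one set of geometries, optimised in the gas phase; the two barriers have the same kind of zero: the reactant at its lowest located minimum; all barriers here are electronic energies from one level, B3LYP-D3(BJ)/def2-SVP. In the gas phase the barrier is 34.9 kcal/mol for the cyanomethyl member and 38.6 kcal/mol for the methoxy member, a gap of 3.7 kcal/mol with the cyanomethyl member as the lower. The barriers in a conductor-like polarizable continuum model of toluene are 35.3 kcal/mol for the cyanomethyl member and 39.4 kcal/mol for the methoxy member: the two lie 4.1 kcal/mol apart, and the cyanomethyl member has the lower barrier. Set against the gas phase, the conductor-like model of toluene moves the cyanomethyl member's barrier by +0.4 kcal/mol and the methoxy member's by +0.8 kcal/mol; taken as the methoxy member's barrier less the cyanomethyl member's, the gap is +3.7 kcal/mol in the gas phase and +4.1 kcal/mol in the conductor-like model of toluene, a move of 0.4 kcal/mol. With 150 pairs of 150 reactions of this class counted, a barrier's move has a median size of 0.4 kcal/mol, a gap's move one of 0.3 kcal/mol, and eight of ten gaps move by no more than 0.6 kcal/mol; the order that is called in the gas phase, in 98 pairs, stands in the conductor-like model of toluene in 92, is turned round in none and is too close to call in 6; the class's count takes in this pair too. With a further pair of the class in view, the gap in the conductor-like model of toluene is usually found within 0.6 kcal/mol of the gap in the gas phase; a barrier by itself moves by 0.4 kcal/mol in the median, more than a gap (0.3 kcal/mol) but less than twice as far; how true the continuum model is lies outside these numbers. Here the gap moves by 0.4 kcal/mol, which is within the allowance of 0.6 kcal/mol; the cyanomethyl member has the lower barrier in the gas phase and in the conductor-like model of toluene alike: the order holds.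

How often such an estimate holds was counted on some computed cases of the class; for further cases it may hold less often.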